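What sits on the reacting carbons in `FC(F)(F)/[C:9]([CH:7]=[CH2:3])=[CH:8]\CCC/[CH:1]=[CH:6]/C(F)(F)F>>FC(F)(F)[C:9]1=[CH:7][CH2:3][C@H:6](C(F)(F)F)[C@H:1]2CCC[C@@H:8]12`? A trifluoromethyl group stands on C6, one end of the double bond between C1 and C6. A second trifluoromethyl group stands on C9, in the middle of the diene C3, C7, C9, C8, right next to the reacting carbon C8. C3 is a plain methylene end with no substituent. A chain of three methylene groups links C8 to C1, so both partners belong to one molecule.

The step drawn here, read from left to right, is an intramolecular Diels-Alder reaction.

Reading the drawing as a synthetic chemist does, two bonds form: C3-C6 and C8-C1. C7-C9 rises to a double bond. C3-C7 drops to a single bond, C9-C8 drops to a single bond, and C6-C1 drops to a single bond. The product is a six-membered ring fused to a five-membered ring. At the saddle point the ring fusion is cis.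

The saddle point and the minima on both sides were optimised at B3LYP-D3(BJ)/def2-SVP in the gas phase. How high is the barrier on the way to the product, and how much energy does the step release? And how far does each number differ from level to level?

Energies are given in electronic energy at B3LYP-D3(BJ)/def2-SVP in the gas phase, unless something else is named, and a barrier is counted from the reactant at its lowest located minimum. The calculation gives a barrier in electronic energy above the reactant at its lowest located minimum at B3LYP-D3(BJ)/def2-SVP in the gas phase that comes to 19.4 kcal/mol. The step as a whole comes with a reaction energy in electronic energy between the separate, relaxed molecules of the two sides at B3LYP-D3(BJ)/def2-SVP in the gas phase that comes to -40.7 kcal/mol.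

Now for single points on those geometries, beginning with the level that keeps the same basis set, B3LYP/def2-SVP. Here we have a barrier in electronic energy above the reactant at its lowest located minimum at B3LYP/def2-SVP//B3LYP-D3(BJ)/def2-SVP in the gas phase that comes to 23.3 kcal/mol. For the whole step, this same treatment yields a reaction energy in electronic energy between the separate, relaxed molecules of the two sides at B3LYP/def2-SVP//B3LYP-D3(BJ)/def2-SVP in the gas phase that comes to -38.8 kcal/mol. In electronic energy in the gas phase, the change from B3LYP-D3(BJ)/def2-SVP to B3LYP/def2-SVP//B3LYP-D3(BJ)/def2-SVP raises the barrier, counted from the reactant at its lowest located minimum, by 3.9 kcal/mol.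

Next comes a change of basis set, to B3LYP-D3(BJ)/def2-TZVP. For the climb to the saddle point, the calculation arrives at a barrier in electronic energy above the reactant at its lowest located minimum at B3LYP-D3(BJ)/def2-TZVP//B3LYP-D3(BJ)/def2-SVP in the gas phase that comes to 21.7 kcal/mol. The full step then stands at a reaction energy in electronic energy between the separate, relaxed molecules of the two sides at B3LYP-D3(BJ)/def2-TZVP//B3LYP-D3(BJ)/def2-SVP in the gas phase that comes to -35.0 kcal/mol. In electronic energy in the gas phase, the change from B3LYP-D3(BJ)/def2-SVP to B3LYP-D3(BJ)/def2-TZVP//B3LYP-D3(BJ)/def2-SVP raises the barrier, counted from the reactant at its lowest located minimum, by 2.3 kcal/mol.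

Then comes M06-2X/6-31G(d), with another functional and another basis set. On the same structures we get a barrier in electronic energy above the reactant at its lowest located minimum at M06-2X/6-31G(d)//B3LYP-D3(BJ)/def2-SVP in the gas phase that comes to 20.8 kcal/mol. From reactant to product there is a reaction energy in electronic energy between the separate, relaxed molecules of the two sides at M06-2X/6-31G(d)//B3LYP-D3(BJ)/def2-SVP in the gas phase that comes to -47.2 kcal/mol. In electronic energy in the gas phase, the change from B3LYP-D3(BJ)/def2-SVP to M06-2X/6-31G(d)//B3LYP-D3(BJ)/def2-SVP raises the barrier, counted from the reactant at its lowest located minimum, by 1.4 kcal/mol. Outside that comparison, ωB97M-V/def2-TZVP, which benchmarks usually find more accurate, gives this step a barrier of 24.3 kcal/mol and a reaction energy of -44.2 kcal/mol on the same geometries.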